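`C1O[CH2:4][C:1]1=[N:3][OH:7]>>[H][H].C1O[CH:4]=[C:1]1[N:3]=[O:7]`

Of the two hydrogens that leave as dihydrogen, the one on the ring carbon next to the ring oxygen and the one on the oxime hydroxyl group, whose charge changes most on the way to the transition state?

The starting material `C1O[CH2:4][C:1]1=[N:3][OH:7]` is a four-membered ring ether whose carbon opposite the ring oxygen bears an oxime group. The products are `[H][H]` and the nitroso compound `C1O[CH:4]=[C:1]1[N:3]=[O:7]`. H7-H4 forms, while C4-H4 and O7-H7 break. For the dihydrogen and the nitroso compound, where the path ends, the product molecules lie side by side in one complex.

In e, and in the order reactant end of the path, transition state, product end, the named atoms bear these IAO charges, at B3LYP-D3(BJ)/def2-SVP: H4 0.13, -0.07, -0.03; C4 -0.07, 0.11, 0.13; C1 0.08, 0.01, -0.02; N3 -0.06, -0.01, 0.04; O7 -0.37, -0.33, -0.30; H7 0.32, 0.13, 0.02.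

H4 sits on the ring methylene carbon beside the oxime carbon, and H7 is the hydroxyl hydrogen on the oxime oxygen; among the named atoms H4 and H7 have become more negative on the way to the transition state, by 0.20 e and 0.19 e, more than any other. C4 is that ring methylene carbon, joined to the ring oxygen on one side and to the oxime carbon on the other, and among the named atoms C4 has become more positive by 0.18 e on the way to the transition state, more than any other.

Once more in the order reactant end of the path, transition state, product end, the bonds that change have these Wiberg orders (IAO basis, at B3LYP-D3(BJ)/def2-SVP): H7-H4 0.00, 0.57, 0.98; C4-H4 0.93, 0.26, 0.00; O7-H7 0.86, 0.33, 0.01; C1-C4 0.98, 1.26, 1.54; N3-C1 1.87, 1.52, 1.22; O7-N3 1.06, 1.38, 1.72.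

The reacting atoms from H4 round through the oxime group to H7 form a ring of six atoms at the transition state, and at the transition state the bonds that form or break have gone through about the same share of their change in bond order: 58% to 72%. Over the bonds that form or break (H7-H4, C4-H4 and O7-H7), and not over those that only change their order, the synchronicity at the transition state comes to 0.94; at 1 all of them would have gone through the same share of their change in bond order. The Wiberg orders of an atom's own changing bonds, summed at the reactant end of the path, then at the transition state, then at the product end: H4 (H7-H4 and C4-H4): 0.93, 0.83, 0.98, with its lowest value at the transition state; H7 (H7-H4 and O7-H7): 0.86, 0.90, 0.99, with a value at the transition state that is neither its lowest nor its highest by as much as 0.10; C4 (C4-H4 and C1-C4): 1.91, 1.52, 1.54, with a value at the transition state that is neither its lowest nor its highest by as much as 0.10.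

For the loss of dihydrogen from the oxime and its neighbouring methylene group the calculation gives a barrier of 67.8 kcal/mol in electronic energy above the minimum at the reactant end of the path at ωB97M-V/def2-TZVP//B3LYP-D3(BJ)/def2-SVP in the gas phase.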